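Let us take the bonds in `C[C:7](c1cccc(Cl)c1)=[CH2:8].C[C:4](=[O:2])[O:6][OH:3]>>C[C@@:7]1(c2cccc(Cl)c2)[CH2:8][O:3]1.C[C:4]([OH:2])=[O:6]`: three to make, C8-O3, C7-O3 and H3-O2, and two to break, O3-H3 and O3-O6. Reading across the arrow, O3 leaves O6 and ends up bonded to C7 and C8. The product on the right carries a three-membered ring. H3 passes from O3 to O2. As drawn, C4-O2 drops to a single bond, O6-C4 rises to a double bond and C8-C7 drops to a single bond. As drawn, from left to right, this step is an epoxidation of an alkene by a peracid (the Prilezhaev reaction).

We have one saddle point on the board for this step, and we want to put a number on it. What do we mean when we say the barrier? From which starting point do we count it? What happens to it when we keep the structures and exchange the level of theory? And what does a surrounding medium do to it?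

Let us fix a convention: barriers are counted from the separated molecules; unless something else is named they are given in electronic energy, in the gas phase, at ωB97M-V/def2-TZVP//B3LYP-D3(BJ)/def2-SVP. The calculation gives the saddle point a barrier of 23.6 kcal/mol in electronic energy above the separated molecules at ωB97M-V/def2-TZVP//B3LYP-D3(BJ)/def2-SVP in the gas phase.

Now we take the zero. The two partners also form a complex, the minimum at the reactant end of the path. The same saddle point, counted from there, stands at a barrier of 30.9 kcal/mol in electronic energy above the complex of the two partners at ωB97M-V/def2-TZVP//B3LYP-D3(BJ)/def2-SVP in the gas phase. How far apart do these two starting points lie at the level that optimised the structures? Counted from the complex of the two partners the barrier in electronic energy at B3LYP-D3(BJ)/def2-SVP in the gas phase is 10.7 kcal/mol higher than counted from the separated molecules. The depth of the complex is no sharp number here: in a double-zeta basis close partners borrow each other's basis functions, and that lowers both the complex and the transition state by a few kcal/mol against the separated molecules.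

We now leave the zero at the separated molecules and turn to the level of theory. The structures stay untouched, and the energy evaluated on them is what changes. With the saddle point and the minima on both sides kept as optimised at B3LYP-D3(BJ)/def2-SVP, the barrier in electronic energy above the separated molecules in the gas phase comes to 11.0 kcal/mol at B3LYP-D3(BJ)/def2-SVP, 27.1 kcal/mol at M06-2X/def2-TZVP, 20.0 kcal/mol at ωB97X-D/6-311+G(d,p), 22.8 kcal/mol at ωB97X-D/def2-TZVP and 23.6 kcal/mol at ωB97M-V/def2-TZVP.

What does each of these do against the level that made the geometries? We take the shifts in turn. For the first, going from B3LYP-D3(BJ)/def2-SVP to M06-2X/def2-TZVP//B3LYP-D3(BJ)/def2-SVP, in electronic energy in the gas phase, raises the barrier, counted from the separated molecules, by 16.1 kcal/mol. Next, going from B3LYP-D3(BJ)/def2-SVP to ωB97X-D/6-311+G(d,p)//B3LYP-D3(BJ)/def2-SVP, in electronic energy in the gas phase, raises the barrier, counted from the separated molecules, by 9.0 kcal/mol. Then, going from B3LYP-D3(BJ)/def2-SVP to ωB97X-D/def2-TZVP//B3LYP-D3(BJ)/def2-SVP, in electronic energy in the gas phase, raises the barrier, counted from the separated molecules, by 11.8 kcal/mol.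

Last comes the surrounding medium, and we go back to the level that made the geometries. With the first of four continuum settings, going from the gas phase to a conductor-like polarizable continuum model of acetonitrile at B3LYP-D3(BJ)/def2-SVP, in electronic energy, lowers the barrier, counted from the separated molecules, by 1.8 kcal/mol. For the second model of that same solvent, going from the gas phase to the SMD (solvation model based on density) continuum model of acetonitrile at B3LYP-D3(BJ)/def2-SVP, in electronic energy, moves the barrier, counted from the separated molecules, by 0.7 kcal/mol, which counts as about the same. Turning to the other solvent, going from the gas phase to a conductor-like polarizable continuum model of toluene at B3LYP-D3(BJ)/def2-SVP, in electronic energy, moves the barrier, counted from the separated molecules, by 0.8 kcal/mol, which counts as about the same. The second model of that solvent closes the set: going from the gas phase to the SMD (solvation model based on density) continuum model of toluene at B3LYP-D3(BJ)/def2-SVP, in electronic energy, moves the barrier, counted from the separated molecules, by 0.2 kcal/mol, which counts as about the same.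

Where does the step lead? The step has a reaction energy in electronic energy between the minima at the two ends of the path at ωB97M-V/def2-TZVP//B3LYP-D3(BJ)/def2-SVP in the gas phase that comes to -53.7 kcal/mol. The path has a reaction energy in electronic energy between the minima at the two ends of the path at B3LYP-D3(BJ)/def2-SVP in the gas phase that comes to -53.3 kcal/mol.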